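`CC[C:2]#[N+:9][N-:7]C.O=[N+]([O-])c1ccc([C:1]#[CH:4])cc1`

Swap the 4-nitrophenyl group on C1 for a 3-pyridyl group, and how far does the barrier of this ring closure move?

As drawn, the first case is `CC[C:2]#[N+:9][N-:7]C.O=[N+]([O-])c1ccc([C:1]#[CH:4])cc1>>CC[c:2]1[n:9][n:7](C)[cH:4][c:1]1-c1ccc([N+](=O)[O-])cc1` and the second is `CC[C:2]#[N+:9][N-:7]C.c1cncc([C:1]#[CH:4])c1>>CC[c:2]1[n:9][n:7](C)[cH:4][c:1]1-c1cccnc1`. The molecule `CC[C:2]#[N+:9][N-:7]C` is common to both. Its ends, C2 and N7, take up the two carbons of the alkyne: C2 bonds to C1, N7 bonds to C4, and a five-membered ring closes. C4 carries a hydrogen in both cases. The varied group stands directly on C1, an atom that gains a new bond, and the change lies nowhere else.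

That leaves plain questions. Does the group on C1 shift the barrier at all? Does it touch C2-C1, the bond forming at that very carbon? Does N7-C4, at the other end of the alkyne, feel it? Do the two reactions finish in the same place?

Start with the energies. Energies are given in electronic energy at ωB97M-V/def2-TZVP//B3LYP-D3(BJ)/def2-SVP in the gas phase and a barrier is counted from the separated molecules, unless something else is named. On the barrier itself, going from the 4-nitrophenyl member to the 3-pyridyl member raises the barrier in electronic energy above the separated molecules at ωB97M-V/def2-TZVP//B3LYP-D3(BJ)/def2-SVP in the gas phase by 1.6 kcal/mol, from 4.4 kcal/mol to 6.0 kcal/mol.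

Now the two transition states, one bond at a time. The group stands on C1. The bond to look at next is C2-C1. C2-C1 at the transition state of the 4-nitrophenyl member, 2.48 Å, is longer than that bond at the transition state of the 3-pyridyl member, 2.44 Å. For N7-C4, at the hydrogen-bearing end of the alkyne, the optimised structures have N7-C4 measuring 2.23 Å at the transition state of the 4-nitrophenyl member, against N7-C4 measuring 2.26 Å at the transition state of the 3-pyridyl member.

Next, bond orders. Bond orders are Wiberg bond orders in the IAO basis, at B3LYP-D3(BJ)/def2-SVP. How far have the two new bonds come at this point? The mean share of their change in bond order that the two forming bonds have made at the transition state of the 4-nitrophenyl member, 15%, and that at the transition state of the 3-pyridyl member, 16%, are about the same. Placed on the path as a whole, the transition state is early in both members.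

How evenly do C2-C1 and N7-C4 share the work of forming? The synchronicity at the transition state of the 3-pyridyl member, 0.86, is larger than that at the transition state of the 4-nitrophenyl member, 0.80.

Then the end of the step: the finished ring, with the varied group still on C1. The reaction energy in electronic energy between the separate, relaxed molecules of the two sides at ωB97M-V/def2-TZVP//B3LYP-D3(BJ)/def2-SVP in the gas phase for the 4-nitrophenyl member, -113.9 kcal/mol, and that for the 3-pyridyl member, -113.1 kcal/mol, are about the same.

Last comes the pair of barriers from the level that built the geometries. The barrier in electronic energy above the separated molecules at B3LYP-D3(BJ)/def2-SVP in the gas phase for the 3-pyridyl member, 2.4 kcal/mol, is higher than that for the 4-nitrophenyl member, 0.5 kcal/mol.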